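In `COc1ccc([C:5]2=[CH:6][CH2:1][O:4][S@:3](=O)[CH2:9]2)cc1>>COc1ccc([C:5]([CH:6]=[CH2:1])=[CH2:9])cc1.O=[S:3]=[O:4]`, the bonds that have to break are C9-S3 and C1-O4, and the bonds that change order are C9-C5, C6-C1, O4-S3 and C5-C6.

The step drawn here, read from left to right, is a retro-hetero-Diels-Alder loss of sulfur dioxide from a sultine to a diene.

The starting molecule `COc1ccc([C:5]2=[CH:6][CH2:1][O:4][S@:3](=O)[CH2:9]2)cc1` is a six-membered ring built from C5, C6, C1, O4, S3 and C9. C5 and C6 share the ring's carbon-carbon double bond. C6 carries one hydrogen and is bonded to C1, a methylene carbon. C1 is bonded to O4, O4 to S3, and S3 to C9, the second methylene carbon of the ring. C9 is bonded to C5, and that completes the ring. S3 also carries an unlabelled oxygen through a double bond, and the drawing gives the sulfur a defined configuration. C5 bears a phenyl ring with a methoxy group in the para position, and none of the changing bonds lies in that group.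

Breaking C9-S3 takes the sulfur off one methylene carbon, and breaking C1-O4 takes the ring oxygen off the other. C9-C5 rises to a double bond, and C6-C1 rises to a double bond. C5-C6 drops to a single bond. O4-S3 rises to a double bond.

The diene `[CH2:1]=[CH:6][C:5](=[CH2:9])c1ccc(OC)cc1` is an open chain, with C9 and C1 now terminal methylene ends and the methoxyphenyl group on C5. The sulfur leaves as `O=[S:3]=[O:4]`, with S3 bearing O4 and the unlabelled oxygen. At the saddle point the reacting atoms form a ring of six atoms, and the shape there is endo.

On geometries from B3LYP-D3(BJ)/def2-SVP throughout: electronic energies in the gas phase, with barriers from the reactant at its lowest located minimum. This step's barrier is 18.4 kcal/mol at B3LYP-D3(BJ)/def2-SVP and 22.5 kcal/mol at ωB97M-V/def2-TZVP: it moves by +4.1 kcal/mol. For that change the class's median is +5.3 kcal/mol over 82 steps computed alike; eight of ten lie between +3.5 kcal/mol and +8.0 kcal/mol; this step lies inside that span. Add the class's median to a barrier at B3LYP-D3(BJ)/def2-SVP: in eight of ten or more of these steps the sum lay within 2.7 kcal/mol of the barrier at ωB97M-V/def2-TZVP; on a next step of the class allow for as much. On this step itself 18.4 kcal/mol with the median added gives 23.7 kcal/mol, 1.2 kcal/mol from the 22.5 kcal/mol at ωB97M-V/def2-TZVP: within that allowance; without the median added the miss is 4.1 kcal/mol; this step is itself among the 82 steps counted.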